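The question is which bonds are broken and which change their order when the bicyclic reactant gives up carbon dioxide in `CC(=O)[C:4]1=[CH:7][C@H:3]2[C:5](=O)[O:1][C@@H:8]1[C:11](c1ccccc1)=[CH:9]2>>O=[C:5]=[O:1].CC(=O)[c:4]1[cH:8][c:11](-c2ccccc2)[cH:9][cH:3][cH:7]1`.

The step drawn here, read from left to right, is a retro-Diels-Alder loss of carbon dioxide from the bicyclic adduct of a 2-pyrone and an alkyne.

Two bonds have to break, C3-C5 and C8-O1, and no link between previously unbonded atoms has to be made; every other change is one of bond order. The reactant `CC(=O)[C:4]1=[CH:7][C@@H:3]2[CH:9]=[C:11](c3ccccc3)[C@H:8]1[O:1][C:5]2=O` has two bridgehead carbons, C3 and C8, each bearing one hydrogen. Three two-atom bridges join them: C7 and C4, linked by a double bond; C9 and C11, linked by a double bond; and the ester bridge of C5 and O1, where C5 carries a carbonyl oxygen. Each pair of bridges makes a six-membered ring, so the framework holds three such rings. C3 is bonded to C5, C7 and C9, and C8 to O1, C4 and C11. C4 bears an acetyl group and C11 a phenyl group, while C7 and C9 each bear a hydrogen.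

With C3-C5 and C8-O1 broken, the ester bridge is cut from both bridgeheads, and C5 and O1 stay bonded to each other. O1-C5 rises to a double bond, and C5, with its carbonyl oxygen, is the carbon of `O=C=O`. In the carbon ring through C3, C7, C4, C8, C11 and C9, four bonds gain double-bond character: C3-C9, C3-C7, C11-C8 and C8-C4. C9-C11 and C7-C4, double as drawn in the reactant, give up double-bond character. New in `CC(=O)[c:4]1[cH:7][cH:3][cH:9][c:11](-c2ccccc2)[cH:8]1` is the benzene ring, with the acetyl group on C4, the phenyl group on C11, C8 between them, and a hydrogen on each of C3, C7, C8 and C9.

Counted from the reactant at its lowest located minimum; in this class one molecule passes through the saddle point; all at B3LYP-D3(BJ)/def2-SVP, geometries and harmonic frequencies too, as an ideal gas at 298.15 K and 1 atm.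

A Gibbs free energy of activation adds to the electronic barrier the changes in zero-point energy, thermal enthalpy and, times minus the temperature, entropy.

17.3 kcal/mol in electronic energy, 15.4 kcal/mol in free energy: a correction of -1.9 kcal/mol.

The entropy term alone comes to -0.2 kcal/mol: a single molecule keeps its translation and nearly all its rotation on the way to the saddle point.

163 reactions counted for the class: a median correction of -1.9 kcal/mol, four in five between -2.2 kcal/mol and -1.5 kcal/mol; here it lies inside that range.

What to try on a further reaction of the class: take off 1.9 kcal/mol, allow a margin of 0.4 kcal/mol; at least four cases in five stayed inside that.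

Here: 17.3 kcal/mol less 1.9 kcal/mol leaves 15.4 kcal/mol, against 15.4 kcal/mol computed: 0.0 kcal/mol apart, inside the margin.

How often such an estimate holds was counted on some computed cases of the class; for further cases it may hold less often.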